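`CC(=O)[C:5]1=[C:7]([NH2:6])[CH:4]1C`

The bonds that change, other than C7-N6, lie among three carbon atoms, C4, C5 and C7, and at the saddle point these reacting atoms form a ring of three. The reactant `CC(=O)[C:5]1=[C:7]([NH2:6])[CH:4]1C` carries an acetyl group on C5, an amino group with N6 on C7, and a methyl group on C4. In the product `CC(=O)/[C:5]([C-:7]=[NH2+:6])=[CH:4]/C` the carbocycle is open. C4-C7 breaks. C4-C5 rises to a double bond, and C5-C7 drops to a single bond. C7-N6 rises to a double bond, and the product as drawn bears a formal negative charge on C7 and a formal positive charge on N6. Nothing is added to the molecule and nothing leaves it; the whole step is a redistribution of bonds around C7.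

The saddle point and the minima on both sides of it were optimised once, and the other levels were then evaluated on those structures. Two questions are open for this case. How high is the barrier to the opening at each level? By how much does the number move when the level is changed? A convention comes before any energy: the level is B3LYP-D3(BJ)/def2-SVP in the gas phase and the energies are given in electronic energy, unless something else is named; a barrier is counted from the minimum at the reactant end of the path.

For the barrier, on the geometries optimised at B3LYP-D3(BJ)/def2-SVP, the saddle point's and those of the minima on both sides, the barrier in electronic energy above the minimum at the reactant end of the path in the gas phase comes to 27.2 kcal/mol at B3LYP-D3(BJ)/def2-SVP, 31.1 kcal/mol at M06-2X/def2-TZVP and 27.9 kcal/mol at ωB97M-V/def2-TZVP.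

The reaction energies are a separate matter. The geometry's own level yields a reaction energy in electronic energy between the minima at the two ends of the path at B3LYP-D3(BJ)/def2-SVP in the gas phase that comes to 5.3 kcal/mol. The second level returns a reaction energy in electronic energy between the minima at the two ends of the path at M06-2X/def2-TZVP//B3LYP-D3(BJ)/def2-SVP in the gas phase that comes to 7.7 kcal/mol. From the third comes a reaction energy in electronic energy between the minima at the two ends of the path at ωB97M-V/def2-TZVP//B3LYP-D3(BJ)/def2-SVP in the gas phase that comes to 3.8 kcal/mol.

There remain the shifts of the barrier against the geometry's own level, taken in the same order. In electronic energy in the gas phase, the change from B3LYP-D3(BJ)/def2-SVP to M06-2X/def2-TZVP//B3LYP-D3(BJ)/def2-SVP raises the barrier, counted from the minimum at the reactant end of the path, by 3.9 kcal/mol. In electronic energy in the gas phase, the change from B3LYP-D3(BJ)/def2-SVP to ωB97M-V/def2-TZVP//B3LYP-D3(BJ)/def2-SVP moves the barrier, counted from the minimum at the reactant end of the path, by 0.7 kcal/mol, which counts as about the same.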